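Which groups sit at the reacting atoms of `O=[C:6](O)[O:3]/[N:8]=N/O>>O=[C:6](O)/[N+:8](=N\O)[O-:3]`? C6 bears a carbonyl oxygen, a hydroxyl group and O3. N8 bears O3 and, through a double bond, a second nitrogen, and that nitrogen carries a hydroxyl group of its own.

Sorted by what happens to the bonds, this step stands with steps that start from one molecule, from two public data sets, recomputed at one level, in which likewise a carbon-nitrogen bond forms and a carbon-oxygen bond breaks. Membership goes by the changing bonds and by which of them share an atom, not by what else the molecule bears; the largest member has 10 non-hydrogen atoms.

How are the two halves of the reactant joined? The reactant `O=[C:6](O)[O:3]/[N:8]=N/O` is an open chain of seven non-hydrogen atoms with no ring and no formal charge. O3 stands between C6 and N8 and is the one bridge from the carbon half to the nitrogen half. C6 has three oxygen neighbours, and N8 has two neighbours in all.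

Which bonds change? Two bonds are involved, both at C6: C6-N8 forms and C6-O3 breaks, in the same step. The atoms joined by the new bond are the two atoms that are bonded to O3 in the reactant, and O3 is the atom that C6 gives up.

What is new in the product? In `O=[C:6](O)/[N+:8]([O-:3])=N\O` the carbon half is bonded directly to the nitrogen half through C6-N8. C6 now bears two oxygens and N8. N8 bears three neighbours and a formal positive charge, and O3, bonded to N8 alone, bears a formal negative charge.

One level throughout, B3LYP-D3(BJ)/def2-SVP, geometries and harmonic frequencies included; 298.15 K, an ideal gas at 1 atm; in this class one molecule passes through the saddle point; each barrier is taken from the minimum at the reactant end of the path. To reach a free energy of activation the electronic barrier is corrected for zero-point energy, for thermal enthalpy and, through minus the temperature times its change, for entropy. In free energy the barrier of this step reads 48.8 kcal/mol, in electronic energy 50.4 kcal/mol: they differ by the correction, -1.6 kcal/mol. In the 111 steps counted for this class the median correction is -1.6 kcal/mol, four in five from -2.4 kcal/mol to -0.5 kcal/mol; this step's correction lies inside that range. For a further step of the class: its electronic barrier less 1.6 kcal/mol, margin 1.1 kcal/mol: enough in at least four of five counted steps. For this step the median correction gives 48.8 kcal/mol, the computed barrier 48.8 kcal/mol: a gap of 0.0 kcal/mol, inside the margin.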